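`CO[C:6](=[CH2:2])[CH2:9][O:1][S@:3](=O)c1ccccc1`

Exam question: what does exchanging the methoxy group on C6 for a bromo group do to the barrier of this one-step rearrangement, and what differs at its transition state?

Both reactions start from the same framework: a sulfur S3 that bears a phenyl group and a second oxygen, an oxygen O1 between S3 and the methylene carbon C9, and C9 bonded to C6, which is double-bonded to the methylene carbon C2. The methoxy member is drawn as `CO[C:6](=[CH2:2])[CH2:9][O:1][S@:3](=O)c1ccccc1>>CO[C:6]([CH2:2][S:3](=O)(c1ccccc1)=[O:1])=[CH2:9]` and the bromo member as `O=[S@:3](c1ccccc1)[O:1][CH2:9][C:6](Br)=[CH2:2]>>O=[S:3](c1ccccc1)([CH2:2][C:6](Br)=[CH2:9])=[O:1]`. In both, C2-S3 forms, C9-O1 breaks, C6-C9 rises to a double bond, C2-C6 drops to a single bond and O1-S3 rises to a double bond. The atoms S3, O1, C9, C6 and C2 are the reacting atoms, and they form a ring of five atoms at the transition state.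

What changes is the group on C6: methoxy in one member, bromo in the other. C6 stands next to C2, where the new bond forms, and next to C9, where the old bond breaks. The group therefore sits on the reacting ring, directly beside both of these bonds. This leaves three questions. How high is each barrier? How long are the two bonds at each transition state? What charge sits on the atoms at their ends?

Unless something else is named, an energy here is an electronic energy at ωB97M-V/def2-TZVP on geometries from B3LYP-D3(BJ)/def2-SVP in the gas phase and a barrier is counted from the reactant at its lowest located minimum. In the calculation, from the methoxy member to the bromo member the barrier in electronic energy above the reactant at its lowest located minimum at ωB97M-V/def2-TZVP//B3LYP-D3(BJ)/def2-SVP in the gas phase goes down by 5.0 kcal/mol, from 42.5 kcal/mol to 37.5 kcal/mol.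

Now the two transition states. By bond order is meant the Wiberg bond order in the IAO basis, by charge the IAO charge, at B3LYP-D3(BJ)/def2-SVP. In the computed structures, the transition state is central in both members.

C9 is the atom that parts from O1, and C9-O1 is the bond to take up next. Its length at the saddle point comes out like this: C9-O1 at the transition state of the bromo member, 2.00 Å, is shorter than that bond at the transition state of the methoxy member, 2.06 Å. What charge does C9 carry there? For this atom, the charge on C9 at the transition state of the bromo member, -0.12 e, is more positive than that at the transition state of the methoxy member, -0.17 e.

S3 is the atom that takes up the new bond from C2. What charge does it carry? On this atom, the charge on S3 at the transition state of the bromo member, 1.46 e, is more positive than that at the transition state of the methoxy member, 1.42 e. For the remaining ends of the two bonds, the two members are about the same in the charge on C2 and the charge on O1, all at the transition state.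

Which of the two bonds has come further in each member? C9-O1 is further along than C2-S3 at the transition state of the methoxy member, and at the transition state of the bromo member, C9-O1 is further along than C2-S3.

Where does each step end? On the product side, the reaction energy in electronic energy between the reactant and the product, each at its lowest located minimum at ωB97M-V/def2-TZVP//B3LYP-D3(BJ)/def2-SVP in the gas phase for the methoxy member, -11.7 kcal/mol, is lower than that for the bromo member, -10.1 kcal/mol.

For a second reading of the barriers, the barrier in electronic energy above the reactant at its lowest located minimum at B3LYP-D3(BJ)/def2-SVP in the gas phase for the methoxy member, 39.6 kcal/mol, is higher than that for the bromo member, 37.0 kcal/mol.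

There remains the bond that forms at the methylene end, and here C2-S3 at the transition state of the bromo member, 2.48 Å, is shorter than that bond at the transition state of the methoxy member, 2.61 Å. Does the C2-S3 distance at the transition state go along with the barrier in this pair?

In this pair the lower barrier in electronic energy above the reactant at its lowest located minimum at ωB97M-V/def2-TZVP//B3LYP-D3(BJ)/def2-SVP in the gas phase goes with the shorter C2-S3 distance at the transition state.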